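`c1coc([C:1]#[N+:9][N-:8][CH:6]=[CH2:2])n1`

Take a look at what sits on the reacting atoms, as drawn. At one end of a chain, C1 carries an oxazole ring, joined through the ring carbon that lies between the oxygen and the nitrogen. At the other end, C2 is a methylene end with two hydrogens, and its neighbour C6 has one hydrogen. Here is the step: `c1coc([C:1]#[N+:9][N-:8][CH:6]=[CH2:2])n1>>c1coc([C:1]2=[N:9][N:8]=[CH:6][CH2:2]2)n1`. As drawn, from left to right, this step is a 1,5-electrocyclisation of an N-vinyl nitrile imine. What is the molecule on the left? It is an open chain of five atoms, C1, N9, N8, C6 and C2, with the oxazole at its head. C1 is triple-bonded to N9, N9 bears a formal positive charge, N8 bears a formal negative charge, and C6-C2 is a double bond. And on the right? You see a five-membered ring of those same atoms, with the oxazole on C1 and no formal charge on any atom. Which bond is new? C1-C2 forms, and it closes the ring. What happens to the bonds of the chain? C1-N9 drops to a double bond. C6-C2 drops to a single bond. N8-C6 rises to a double bond. Reaction energies are differences between the reactant and the product, each at its lowest located minimum; one set of geometries, optimised at B3LYP-D3(BJ)/def2-SVP, serves both levels; electronic energies in the gas phase are used throughout. This step's reaction energy reads -48.8 kcal/mol at M06-2X/def2-TZVP and -53.6 kcal/mol at ωB97M-V/def2-TZVP: the reaction energy shifts by -4.8 kcal/mol. Over 133 counted steps of this class, the median shift is -5.8 kcal/mol, with eight of ten between -6.5 kcal/mol and -5.1 kcal/mol; this step, one of those counted, lies over that span. As to a further step of the class, its reaction energy at M06-2X/def2-TZVP less 5.8 kcal/mol stands for the one at ωB97M-V/def2-TZVP, allowing 0.7 kcal/mol (how far that span reaches from its median); such a margin covers the move from one level to the other and says nothing of the error left at the second. Applied to this step, the rule turns -48.8 kcal/mol into -54.6 kcal/mol (less 5.8 kcal/mol); at ωB97M-V/def2-TZVP the calculation gives -53.6 kcal/mol; the difference, 1.0 kcal/mol, is outside the margin.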